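`C1C[N+:8]([O-:6])=[CH:4]C1.C[C:9](C)=[CH:5][N+](=O)[O-]`

Notes for later, nitrone step. The ring to keep in view has five atoms: C4, C5, C9, O6 and N8. The reaction as drawn: `C1C[N+:8]([O-:6])=[CH:4]C1.C[C:9](C)=[CH:5][N+](=O)[O-]>>C[C:9]1(C)[O:6][N:8]2CCC[C@@H:4]2[C@@H:5]1[N+](=O)[O-]`. The left partner, `[O-:6][N+:8]1=[CH:4]CCC1`, is a five-membered ring made of one nitrogen and four carbons. In it, N8 carries a formal plus charge, holds O6, which carries a formal minus charge, and is double-bonded to C4, a ring carbon with one hydrogen. The other partner, `C[C:9](C)=[CH:5][N+](=O)[O-]`, has a double bond between C5 and C9: C9 carries two methyl groups, and C5 carries one hydrogen and the nitro group.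

As drawn, from left to right, this step is a 1,3-dipolar cycloaddition of a nitrone to an alkene.

Reading the drawing from left to right, two new bonds appear, C4-C5 and O6-C9. C4 ends up bonded to C5 and O6 ends up bonded to C9, and that closes the ring of five atoms. C4-N8 drops to a single bond, and C5-C9 drops to a single bond. The product, `C[C:9]1(C)[O:6][N:8]2CCC[C@@H:4]2[C@@H:5]1[N+](=O)[O-]`, has two rings that share C4-N8, with the stereo marks at C4 and C5. C5 keeps the nitro group and C9 keeps both methyl groups. The path studied here is the endo one, with the nitro group as the reference group.

Two things to pin down on this path: where the transition state lies and how high it stands. Conventions for these notes: by bond order is meant the Wiberg bond order in the IAO basis. Also, unless something else is named, barriers are counted from the complex of the two partners and given in electronic energy, in the gas phase, at B3LYP-D3(BJ)/def2-SVP.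

Where on the way does the transition state lie? 49% of the stretch of the path in which the bonds change lies before the transition state. And how far have the bond changes come there? Judged by how far the bond changes have come at the transition state, 44% on average (under 40% early, over 60% late), the transition state is central; the per cent of the stretch says where it lies on the way, which is another measure.

The atoms to watch now are C4 with C5, then O6 with C9. 49% into the stretch of the path in which the bonds change, the electronic energy at B3LYP-D3(BJ)/def2-SVP in the gas phase stands at 13.0 kcal/mol above the complex of the two partners; C4-C5 is 2.24 Å long (bond order 0.34), O6-C9 is 1.83 Å long (0.52).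

How high is the barrier? The climb comes out as a 13.0 kcal/mol barrier in electronic energy above the complex of the two partners at B3LYP-D3(BJ)/def2-SVP in the gas phase. Beside it stands a 13.4 kcal/mol barrier in electronic energy above the complex of the two partners at ωB97M-V/def2-TZVP//B3LYP-D3(BJ)/def2-SVP in the gas phase.

The path has a single stage.

Then C4-C5 and O6-C9 once more, on the descent. 98% into the stretch of the path in which the bonds change, the electronic energy at B3LYP-D3(BJ)/def2-SVP in the gas phase stands at 9.3 kcal/mol below the complex of the two partners; C4-C5 is 1.58 Å long (bond order 0.93), O6-C9 is 1.46 Å long (0.90). From the point at 98% of that stretch the energy has 4.3 kcal/mol yet to fall to the minimum at the product end of the path. Next comes a reaction energy that comes to -13.6 kcal/mol in electronic energy between the minima at the two ends of the path at B3LYP-D3(BJ)/def2-SVP in the gas phase.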